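Before you think about energies, look at what sits on the reacting atoms. Take the first pair of molecules, `C1C[N+:3]([O-:5])=[CH:1]C1` and `CCOC[C:9]#[CH:8]`. In the first one you see a five-membered ring with three methylene groups. C1 carries one hydrogen and is drawn double-bonded to N3. N3 bears the positive charge, and O5 hangs from N3 with the negative charge. In the second molecule, C8 is the terminal carbon of the triple bond and carries one hydrogen, while C9 carries a methylene group.

What happens to these atoms? All four members run the same reaction, and the ethoxy member's version is `C1C[N+:3]([O-:5])=[CH:1]C1.CCOC[C:9]#[CH:8]>>CCOC[C:9]1=[CH:8][C@H:1]2CCC[N:3]2[O:5]1`. Two bonds form, C1-C8 and O5-C9. Notice the direction: the carbon with the chain ends up bonded to oxygen, and the carbon with the hydrogen ends up bonded to the ring carbon. C1-N3 drops to a single bond, and C8-C9 drops to a double bond. At the transition state, C1, N3, O5, C9 and C8 form a ring of five atoms. The product `CCOC[C:9]1=[CH:8][C@H:1]2CCC[N:3]2[O:5]1` is bicyclic, and its two five-membered rings share the bond between C1 and N3.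

So what differs from member to member? The ring partner stays the same throughout, and every alkyne has that methylene on C9. The varied group is bonded to this methylene, and none of the reacting atoms carries it. In the ethoxy member, an ether oxygen sits directly on the methylene. In the methoxymethyl member, `C#CCCOC`, a further methylene stands between it and the ether oxygen. The propyl member, `C#CCCCC`, has a plain carbon chain with no heteroatom. The (methoxycarbonyl)methyl member, `C#CCCC(=O)OC`, has an ester group, again reached through a further methylene. You can sort them as drawn: two ether members, one ester member and one plain alkyl member.

Now, what would you forecast from the drawings alone? A forecaster worked through exactly this question. The forecaster reasoned that the nitrone would be the electron-rich partner and that a poorer alkyne would give a smaller barrier. The forecaster assumed that these groups would act purely by induction and that their influence would fade quickly with distance. The ethoxy member should have the lowest barrier because its ether oxygen would pull from the closest position. The forecaster judged that the ester member would come second because an ester carbonyl would be a stronger electron sink than an ether oxygen. The methoxymethyl member should come third because its ether oxygen would withdraw less. The propyl member should have the highest barrier because a plain alkyl chain would be weakly donating.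

Time for the numbers, and you need one convention for them: what follows is electronic energy at ωB97M-V/def2-TZVP on geometries from B3LYP-D3(BJ)/def2-SVP in the gas phase, with each barrier counted from the separated molecules, wherever nothing else is named. Concerning the barriers, the blind forecast that the barriers would rise in the order the ethoxy member, the (methoxycarbonyl)methyl member, the methoxymethyl member and the propyl member does not hold: in rising order of the barrier in electronic energy above the separated molecules at ωB97M-V/def2-TZVP//B3LYP-D3(BJ)/def2-SVP in the gas phase: the (methoxycarbonyl)methyl member, 10.4 kcal/mol; the ethoxy member, 12.1 kcal/mol, and the methoxymethyl member, 12.5 kcal/mol, and the propyl member, 13.0 kcal/mol, about the same. Across the four members you have a range of 2.6 kcal/mol between the lowest and the highest value of the barrier in electronic energy above the separated molecules at ωB97M-V/def2-TZVP//B3LYP-D3(BJ)/def2-SVP in the gas phase in the series.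

Now take the barriers from the method that supplied the geometries. Start with a 7.1 kcal/mol barrier in electronic energy above the separated molecules at B3LYP-D3(BJ)/def2-SVP in the gas phase for the ethoxy member. Next stands a 7.3 kcal/mol barrier in electronic energy above the separated molecules at B3LYP-D3(BJ)/def2-SVP in the gas phase for the methoxymethyl member. Beside those you can put an 8.3 kcal/mol barrier in electronic energy above the separated molecules at B3LYP-D3(BJ)/def2-SVP in the gas phase for the propyl member. The fourth entry is a 3.9 kcal/mol barrier in electronic energy above the separated molecules at B3LYP-D3(BJ)/def2-SVP in the gas phase for the (methoxycarbonyl)methyl member. Over the series, that gives a range of 4.4 kcal/mol between the lowest and the highest value of the barrier in electronic energy above the separated molecules at B3LYP-D3(BJ)/def2-SVP in the gas phase in the series.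

What about the overall energy of the reaction? Here you meet a reaction energy of -50.9 kcal/mol in electronic energy between the separate, relaxed molecules of the two sides at ωB97M-V/def2-TZVP//B3LYP-D3(BJ)/def2-SVP in the gas phase for the ethoxy member. Its neighbour in the ether group has a reaction energy of -52.1 kcal/mol in electronic energy between the separate, relaxed molecules of the two sides at ωB97M-V/def2-TZVP//B3LYP-D3(BJ)/def2-SVP in the gas phase for the methoxymethyl member. The plain chain comes with a reaction energy of -51.6 kcal/mol in electronic energy between the separate, relaxed molecules of the two sides at ωB97M-V/def2-TZVP//B3LYP-D3(BJ)/def2-SVP in the gas phase for the propyl member. With the ester group you get a reaction energy of -52.6 kcal/mol in electronic energy between the separate, relaxed molecules of the two sides at ωB97M-V/def2-TZVP//B3LYP-D3(BJ)/def2-SVP in the gas phase for the (methoxycarbonyl)methyl member.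

Let us go to the saddle point itself, and first fix two terms: by bond order is meant the Wiberg bond order in the IAO basis, by charge the IAO charge, at B3LYP-D3(BJ)/def2-SVP. Where on the path does it stand? The transition state is early in all four members. What do the two new bonds measure there? The optimised structures give 2.14 Å for C1-C8 and 2.15 Å for O5-C9 at the transition state of the ethoxy member, and also 2.15 Å for C1-C8 and 2.16 Å for O5-C9 at the transition state of the methoxymethyl member. The other two members have 2.15 Å for C1-C8 and 2.15 Å for O5-C9 at the transition state of the propyl member, and 2.13 Å for C1-C8 and 2.16 Å for O5-C9 at the transition state of the (methoxycarbonyl)methyl member.

How far have these bonds come in terms of bond order? For the ethoxy member, C1-C8 has covered 36% of the way to its product bond order at the transition state of the ethoxy member, and O5-C9 has covered 27% of the way to its product bond order. Turn to the (methoxycarbonyl)methyl member: C1-C8 has covered 36% of the way to its product bond order at the transition state of the (methoxycarbonyl)methyl member, and O5-C9 has covered 27% of the way to its product bond order.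

One last look, at the two alkyne carbons C8 and C9 at that same point. In the ethoxy member you find a charge of -0.29 e on C8 at the transition state of the ethoxy member and a charge of 0.00 e on C9. The methoxymethyl member has a charge of -0.29 e on C8 at the transition state of the methoxymethyl member and a charge of 0.03 e on C9. The plain chain brings a charge of -0.30 e on C8 at the transition state of the propyl member and a charge of 0.03 e on C9. With the ester group you find a charge of -0.28 e on C8 at the transition state of the (methoxycarbonyl)methyl member and a charge of 0.01 e on C9.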